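In the reaction `CC/[N:5]=[CH:3]/[CH:7]=[C:8](/C)[O:2][SiH:4](C)C>>CC[N:5](/[CH:3]=[CH:7]\[C:8](C)=[O:2])[SiH:4](C)C`, the silicon atom Si4 carries a hydrogen and two methyl groups and is bonded to O2 on the left side and to N5 on the right. O2 is attached to C8, which also bears a methyl group. N5 bears an ethyl group and stands at the far end of the chain N5, C3, C7, C8. The ethyl group on N5 and the methyl group on C8 stay in place on both sides. Setting the two sides against each other, N5-Si4 forms and O2-Si4 breaks. C3-C7 and C8-O2 each rise to a double bond, while N5-C3 and C7-C8 each drop to a single bond. The step drawn here, read from left to right, is a 1,5-shift of a silyl group from oxygen to nitrogen.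

The saddle point and the minima on both sides were optimised at B3LYP-D3(BJ)/def2-SVP, and every other level in this discussion is a single point on those geometries. The comparison concerns this one saddle point and these levels alone. How high is the barrier at the level of the optimisation? What does each single point give for it? And what energy separates the two sides?

Barriers are counted from the reactant at its lowest located minimum; unless something else is named they are given in electronic energy, in the gas phase, at B3LYP-D3(BJ)/def2-SVP. The step as optimised faces a barrier in electronic energy above the reactant at its lowest located minimum at B3LYP-D3(BJ)/def2-SVP in the gas phase that comes to 2.4 kcal/mol. The first single point gives a barrier in electronic energy above the reactant at its lowest located minimum at B3LYP/def2-SVP//B3LYP-D3(BJ)/def2-SVP in the gas phase that comes to 2.8 kcal/mol. A second single point supplies a barrier in electronic energy above the reactant at its lowest located minimum at M06-2X/6-311+G(d,p)//B3LYP-D3(BJ)/def2-SVP in the gas phase that comes to 3.1 kcal/mol. The third yields a barrier in electronic energy above the reactant at its lowest located minimum at ωB97X-D/def2-TZVP//B3LYP-D3(BJ)/def2-SVP in the gas phase that comes to 2.9 kcal/mol.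

Now the two sides of the step. The optimisation level itself returns a reaction energy in electronic energy between the separate, relaxed molecules of the two sides at B3LYP-D3(BJ)/def2-SVP in the gas phase that comes to -2.1 kcal/mol. The first single point gives a reaction energy in electronic energy between the separate, relaxed molecules of the two sides at B3LYP/def2-SVP//B3LYP-D3(BJ)/def2-SVP in the gas phase that comes to -1.0 kcal/mol. The second supplies a reaction energy in electronic energy between the separate, relaxed molecules of the two sides at M06-2X/6-311+G(d,p)//B3LYP-D3(BJ)/def2-SVP in the gas phase that comes to -1.5 kcal/mol, and the third yields a reaction energy in electronic energy between the separate, relaxed molecules of the two sides at ωB97X-D/def2-TZVP//B3LYP-D3(BJ)/def2-SVP in the gas phase that comes to -1.5 kcal/mol.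

How large is the shift of the barrier at each single point, taken in the same order? For the first, going from B3LYP-D3(BJ)/def2-SVP to B3LYP/def2-SVP//B3LYP-D3(BJ)/def2-SVP, in electronic energy in the gas phase, moves the barrier, counted from the reactant at its lowest located minimum, by 0.4 kcal/mol, which counts as about the same. For the second, going from B3LYP-D3(BJ)/def2-SVP to M06-2X/6-311+G(d,p)//B3LYP-D3(BJ)/def2-SVP, in electronic energy in the gas phase, moves the barrier, counted from the reactant at its lowest located minimum, by 0.8 kcal/mol, which counts as about the same. For the third, going from B3LYP-D3(BJ)/def2-SVP to ωB97X-D/def2-TZVP//B3LYP-D3(BJ)/def2-SVP, in electronic energy in the gas phase, moves the barrier, counted from the reactant at its lowest located minimum, by 0.6 kcal/mol, which counts as about the same.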